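What happens to the bonds when `c1cc(-c2ccncc2)cc([C:4]2=[CH:6][C:1](=[O:7])[C:2](=[O:3])[O:10]2)c1>>c1cc(-c2ccncc2)cc([C:4]([CH:6]=[C:1]=[O:7])=[O:10])c1.[C-:2]#[O+:3]` is read from left to right?

The step drawn here, read from left to right, is a loss of carbon monoxide from a furan-2,3-dione to an alpha-oxoketene.

Two bonds have to break, O10-C2 and C2-C1, and both of them end at C2. No bond forms between atoms that stand apart in `O=C1C=C(c2cccc(-c3ccncc3)c2)OC1=O`; the remaining changes are changes of bond order.

Start with the ring of the reactant. It has five atoms, which read round the ring as O10, C2, C1, C6 and C4. C2 bears O3 as a carbonyl group and C1 bears O7 in the same way, so two carbonyl carbons sit next to each other in the ring. O10 is the ring oxygen, joined to C2 and C4. C6 carries one hydrogen and is double-bonded to C4. C4 also carries the aryl group: a benzene ring with, meta to C4, a pyridine ring attached through the carbon opposite its nitrogen. This aryl group stands outside the bonds that change and is drawn the same on both sides of the arrow.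

Both breaking bonds free C2, which leaves with O3 as `[C-:2]#[O+:3]`. C2-O3 rises to a triple bond, with a formal negative charge on C2 and a formal positive charge on O3. What is new in `[O:7]=[C:1]=[CH:6][C:4](=[O:10])c1cccc(-c2ccncc2)c1` is the open chain with its ketene unit: C6-C4 drops to a single bond, C1-C6 rises to a double bond, and C1 now bears double bonds to both C6 and O7. O10-C4 rises to a double bond, which makes C4 a ketone carbon bearing the aryl group.

In this class one molecule passes through the saddle point; level, geometries and harmonic frequencies: B3LYP-D3(BJ)/def2-SVP, gas phase; both barriers count from the reactant at its lowest located minimum.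

Zero-point energy is what a molecule's vibrations keep at absolute zero; a barrier takes in its change from starting point to saddle point.

In electronic energy 28.1 kcal/mol, with zero-point energy 25.4 kcal/mol: this reaction's correction comes to -2.7 kcal/mol.

In the 313 reactions counted for this class the median correction is -2.8 kcal/mol, four in five from -3.0 kcal/mol to -2.5 kcal/mol.

A margin of 0.3 kcal/mol around the electronic barrier less 2.8 kcal/mol took in at least four in five of these reactions: keep it for a further reaction.

Here: 25.3 kcal/mol with the median correction, 25.4 kcal/mol by the calculation: 0.1 kcal/mol apart, inside the margin.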